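`[Pd+:6](<-[P:4](C(C)C)(C(C)C)C(C)C)(<-[OH:1][B-:5]([c:2]1ccc(F)cc1)(O)O)[c:3]1c(c(cc(C2SCCS2)c1)OC)Oc1cc(C)c(C(F)(F)F)cc1[N+]([O-])=O`

Next to the metal Pd6 sit a phosphine through P4, an aryl ring through C3 and a boron-bearing hydroxyl oxygen, O1, which gives both of its electrons to the metal: `[Pd+:6](<-[P:4](C(C)C)(C(C)C)C(C)C)(<-[OH:1][B-:5]([c:2]1ccc(F)cc1)(O)O)[c:3]1c(c(cc(C2SCCS2)c1)OC)Oc1cc(C)c(C(F)(F)F)cc1[N+]([O-])=O>>[Pd:6]([c:3]1cc(cc(OC)c1Oc1c(cc(C(F)(F)F)c(C)c1)[N+](=O)[O-])C1SCCS1)(<-[OH:1][B:5](O)O)(<-[P:4](C(C)C)(C(C)C)C(C)C)[c:2]1ccc(F)cc1`. P4 belongs to triisopropylphosphine. The aryl ring on C3 carries a methoxy group, a dithiolane ring and, on the carbon beside C3, an aryloxy group whose outer ring holds nitro, methyl and trifluoromethyl groups. Geometries and energies are those of a neural network potential named OrbMol v2. Boron B5 holds a para-fluorophenyl ring through C2, and its other neighbours are O1 and further hydroxyl groups. The step is an aryl transfer from boron to palladium (a transmetalation). The fluorophenyl ring is the travelling group: C2 leaves B5 for Pd6. The drawing leaves open where that ring stands before the transfer begins, and what the metal's surroundings look like along the way. Where does C2 lie at the outset? The drawing leaves it out, but C2 bridges B5 and Pd6 from the start. The potential was fitted to ωB97M-V with def2-TZVPD. How are the groups on the metal arranged as the ring crosses? At the top of the barrier the four atoms on Pd6 pair off, C2 across from P4 and O1 across from C3. How far has the transfer gone at each point? In the starting form Pd6-C2 is 2.33 Å, at the top of the barrier 2.17 Å, in the final form 2.04 Å, and in the starting form C2-B5 is 1.65 Å, at the top of the barrier 1.92 Å. Does O1 stay with both partners? B5-O1 is 1.55 Å in the starting form, 1.49 Å at the top of the barrier and 1.41 Å in the final form, and Pd6-O1 runs from 2.12 Å in the starting form to 2.14 Å at the top of the barrier. How does the bridge change shape? The angle Pd6-C2-B5 runs from 85° in the starting form to 76° at the top of the barrier. Where does the arriving ring end up relative to the phosphine? The angle P4-Pd6-C2 is 173° at the top of the barrier and 174° in the final form. Counting starts at the starting form, with gas-phase electronic energy. The transfer passes over a 9.0 kcal/mol barrier. The path began from a single initial conformer. Counted from the start, the final form is 7.5 kcal/mol lower, which leaves 16.5 kcal/mol for the reverse step. No further arrangement of the groups round palladium was computed.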